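Let us begin with what the forecaster had in front of it: the structures, the bonds that change, the level, the medium and the question. It had no number from the calculation. You stand in that same place now, so look at the step: `COC[S:4]C.Fc1cc(F)cc([C:3](=[O:6])[O:8][OH:2])c1>>COC[S@:4](C)=[O:2].Fc1cc(F)cc([C:3]([OH:6])=[O:8])c1`.

The step drawn here, read from left to right, is an oxidation of a sulfide or thiophene at sulfur by a peracid.

Partner A is `COC[S:4]C`, which bears S4, and partner B is `[O:6]=[C:3]([O:8][OH:2])c1cc(F)cc(F)c1`, which bears O2, C3, O6, H2 and O8.

What can you read off the drawing? S4 carries a methyl group and a methoxymethyl group, and the ring of partner B carries two fluorine atoms. S4-O2 forms and O2-O8 breaks. H2 moves from O2 to O6, so O2-H2 breaks and H2-O6 forms. On the acid side, O8-C3 rises to a double bond and C3-O6 drops to a single bond.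

What would you say from the structures alone? The forecaster judged that the methoxymethyl group would leave S4 a nucleophile of roughly ordinary reactivity. The forecaster reasoned that the fluorine atoms would make O2 more electrophilic, and it reasoned that the departing acid would be a better leaving group. The forecaster concluded that both effects should ease the climb from the complex of the two partners. The forecaster expected O2-O8 to be stretched yet unbroken at the transition state, and it expected S4-O2 to be still long there. The forecaster pictured bond making and bond breaking as partial at that point and the proton transfer as lagging. The forecaster concluded that the transition state should be central.

Now open the calculation, and begin with the new bond to sulfur. The computed geometry gives S4-O2 at 1.54 Å at the product end of the path and S4-O2 at 2.21 Å at the transition state. The forecast of 2.05 Å for S4-O2 was 0.16 Å too short.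

What about the peroxide bond? Along the path you find O2-O8 at 1.42 Å at the reactant end of the path and O2-O8 at 1.79 Å at the transition state. The forecast of 1.85 Å for O2-O8 was 0.06 Å too long, which counts as a hit.

And the hydrogen? For H2 you can read O2-H2 at 1.00 Å at the reactant end of the path and O2-H2 at 1.00 Å at the transition state, beside H2-O6 at 1.72 Å.

How far has each bond come? By bond order is meant the Wiberg bond order in the IAO basis, by charge the IAO charge, at B3LYP-D3(BJ)/def2-SVP. The saddle point carries S4-O2 with a bond order of 0.41 at the transition state and O2-O8 with a bond order of 0.54. Around the hydrogen, the structure has O2-H2 with a bond order of 0.74 and H2-O6 with a bond order of 0.12. S4-O2 stands at 34% of its change in bond order, and O2-O8 stands at 44% of its change in bond order. H2-O6 stands at 18% of its change in bond order, and O2-H2 stands at 0% of its change in bond order. The four forming and breaking bonds have made 24% of their change in bond order on average. The blind forecast that the transition state would be central does not hold: the transition state is early.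

What does the path look like as a whole? The path has a single stage. Along the path H2-O6 and O2-H2 change together, and along the path S4-O2 changes before O2-H2.

Which way does the charge run? Look at the frontier orbitals of the two partners. The gap from the HOMO of partner B to the LUMO of partner A at B3LYP-D3(BJ)/def2-SVP, 8.8 eV, is larger than the gap from the HOMO of partner A to the LUMO of partner B at B3LYP-D3(BJ)/def2-SVP, 3.9 eV. Partner A has given up 0.40 e of charge at the transition state, and partner B has taken up 0.40 e of charge at the transition state. You can follow this atom by atom, with 0.08 e on S4 at the reactant end of the path and 0.33 e on S4 at the transition state. The oxygen of the acid side has -0.17 e on O8 at the reactant end of the path and -0.34 e on O8 at the transition state.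

Now the energies. Energies are given in electronic energy at ωB97M-V/def2-TZVP//B3LYP-D3(BJ)/def2-SVP in the gas phase, unless something else is named, and a barrier is counted from the complex of the two partners. What does it cost to bring the two partners into their transition-state shapes? The electronic distortion energy of partner A at B3LYP-D3(BJ)/def2-SVP in the gas phase, 1.9 kcal/mol, is smaller than that of partner B, 22.7 kcal/mol. The 1.9 kcal/mol of electronic energy to distort partner A, the 22.7 kcal/mol of electronic energy to distort partner B and the electronic interaction energy of -21.3 kcal/mol between them add up to the barrier of 3.3 kcal/mol in electronic energy above the separated molecules at B3LYP-D3(BJ)/def2-SVP in the gas phase. The other starting point brings a barrier of 14.0 kcal/mol in electronic energy above the complex of the two partners at B3LYP-D3(BJ)/def2-SVP in the gas phase. The depth of the complex is no sharp number here: in a double-zeta basis close partners borrow each other's basis functions, and that lowers both the complex and the transition state by a few kcal/mol against the separated molecules.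

The calculation assigns the step a -51.3 kcal/mol reaction energy in electronic energy between the minima at the two ends of the path at ωB97M-V/def2-TZVP//B3LYP-D3(BJ)/def2-SVP in the gas phase. And how high is the climb from the complex in the end? The calculation arrives at a barrier of 20.3 kcal/mol in electronic energy above the complex of the two partners at ωB97M-V/def2-TZVP//B3LYP-D3(BJ)/def2-SVP in the gas phase. The blind forecast of 12.0 kcal/mol for the barrier in electronic energy above the complex of the two partners at ωB97M-V/def2-TZVP//B3LYP-D3(BJ)/def2-SVP in the gas phase was 8.3 kcal/mol too low.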